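`CC(C)(C)O[C@H:5]1[CH:3]=[CH:8][CH2:6]1>>CC(C)(C)O/[CH:5]=[CH:3]/[CH:8]=[CH2:6]`

`NC(=O)[C@@H:5]1[CH:3]=[CH:8][CH2:6]1>>NC(=O)/[CH:5]=[CH:3]/[CH:8]=[CH2:6]`

The pair shown is made of two reactions of a single class: from left to right as drawn, an electrocyclic ring opening of a cyclobutene each time.

The tert-butoxy member and the carbamoyl member share one carbon skeleton: a four-membered ring with one double bond on the left-hand side, an open chain of four carbons with two double bonds on the right-hand side. In the ring, C5 carries the group, C6 is a methylene, and C3 and C8 are the two alkene carbons. C5-C6 is lost, and that opens the ring. C5-C3 rises to a double bond, C8-C6 rises to a double bond, and C3-C8 drops to a single bond. The chain on the right-hand side runs C5, C3, C8, C6. The one thing changed from member to member is the group on C5. In the tert-butoxy member it is joined to C5 through its oxygen, in the carbamoyl member through its carbonyl carbon. In both members, on both sides, that group sits directly on an atom whose bonds change.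

Lower means further towards the negative; at 1.0 kcal/mol or less apart, two reaction energies are too close to call; the four reaction energies are electronic energies, computed at B3LYP-D3(BJ)/def2-SVP; the structures of reactants and products were optimised once, in the gas phase, and both media use them; for both members the reaction energy is taken between the reactant and the product, each at its lowest located minimum, right-hand side less left-hand side.

In the gas phase the tert-butoxy member shows a reaction energy of -17.0 kcal/mol, the carbamoyl member one of -15.3 kcal/mol: a difference of 1.7 kcal/mol, and the tert-butoxy member lies lower.

The tert-butoxy member's reaction energy in a conductor-like polarizable continuum model of toluene amounts to -17.7 kcal/mol, the carbamoyl member's to -16.1 kcal/mol: a difference of 1.6 kcal/mol, and the tert-butoxy member lies lower.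

Run the carbamoyl member's reaction forwards and the tert-butoxy member's backwards, on paper: the energy of that exchange is the carbamoyl member's reaction energy less the tert-butoxy member's.

The shifts from the gas phase to the conductor-like model of toluene are -0.7 kcal/mol (the tert-butoxy member) and -0.8 kcal/mol (the carbamoyl member); the difference was +1.7 kcal/mol and becomes +1.6 kcal/mol: a change of 0.1 kcal/mol.

From 120 reactions of this class 177 pairs were formed and counted: the median sizes are 0.4 kcal/mol for the shift of a reaction energy and 0.2 kcal/mol for the change of a difference; in eight pairs out of ten the change stays at 0.4 kcal/mol or less; 114 pairs can be ranked in the gas phase, and in the conductor-like model of toluene the ranking is unchanged in 108, reversed in none and lost, as too close, in 6; this pair is part of that count.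

In the case of one more pair from this class, the difference in the gas phase serves as the estimate in the conductor-like model of toluene, to within 0.4 kcal/mol eight times out of ten; the ranking is kept in 108 of 114 ranked pairs; single reaction energies are shifted at least twice as much, 0.4 kcal/mol against 0.2 kcal/mol in the median; what is measured is the change of medium, not the error of the continuum model.

The rule, applied to this pair, misses by 0.1 kcal/mol, within the 0.4 kcal/mol allowed; and the tert-butoxy member keeps the lower reaction energy from the gas phase to the conductor-like model of toluene.

How often such an estimate holds was counted on some computed cases of the class; for further cases it may hold less often.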